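Which bonds have to be made and broken in `[CH3:3][OH:4].COC(OC)/[CH:1]=[N:5]/C>>[CH2:3]=[O:4].COC(OC)[CH2:1][NH:5]C`, and what barrier belongs to that step?

The step drawn here, read from left to right, is an uncatalysed transfer of two hydrogens from an alcohol to an imine.

H3-C1 and H4-N5 are the two bonds to make, H3-C3 and O4-H4 the two to break. Start with the alcohol, `[CH3:3][OH:4]`, which is methanol. It has one carbon, C3, carrying three hydrogens, and one oxygen, O4, carrying one hydrogen. H3 is one of the three on C3, and H4 is the one on O4. Now the imine, `C/[N:5]=[CH:1]/C(OC)OC`, whose double bond joins C1 and N5. N5 carries a methyl group and has no hydrogen of its own. C1 carries one hydrogen and one further carbon, and that carbon bears two methoxy groups and a hydrogen, which makes it an acetal carbon. None of the bonds of that acetal carbon changes between the two sides of the reaction, and neither does any bond of the methyl group on N5.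

Each of the two hydrogens lands on one atom of the imine's double bond: H3 passes from carbon C3 to carbon C1, and H4 passes from oxygen O4 to nitrogen N5. C3-O4 rises to a double bond, and C1-N5 drops to a single bond. New on the right are formaldehyde, `[CH2:3]=[O:4]`, whose C3 now bears two hydrogens and whose O4 bears none, and the secondary amine `C[NH:5][CH2:1]C(OC)OC`, whose C1 now bears two hydrogens and whose N5 bears the former H4 beside its methyl group.

Geometries from B3LYP-D3(BJ)/def2-SVP; on them electronic energies in the gas phase, barriers from the separated molecules. This step's barrier reads 19.7 kcal/mol at B3LYP-D3(BJ)/def2-SVP and 30.5 kcal/mol at ωB97M-V/def2-TZVP, a move by +10.8 kcal/mol. That move has a median of +10.8 kcal/mol in its class (92 steps computed alike) and runs from +10.2 kcal/mol to +11.9 kcal/mol in eight of ten: this step lies inside that span. The barrier at B3LYP-D3(BJ)/def2-SVP with the class's median added came within 1.1 kcal/mol of the barrier at ωB97M-V/def2-TZVP in eight of ten or more of these steps: allow for as much on a next step of the class. On this step itself 19.7 kcal/mol with the median added gives 30.5 kcal/mol, 0.0 kcal/mol from the 30.5 kcal/mol at ωB97M-V/def2-TZVP: within that allowance; taken as it is, the barrier at B3LYP-D3(BJ)/def2-SVP misses that at ωB97M-V/def2-TZVP by 10.8 kcal/mol; this step is itself among the 92 steps counted.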